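Which bonds must be made and which must change in `CC(C)C[c:6]1[n:8][n:2][cH:7][n:1][n:11]1.CO[C:10]#[CH:3]>>CO[C:10]1=[CH:3][C@@:6]2(CC(C)C)[N:8]=[N:2][C@@H:7]1[N:1]=[N:11]2`, and what does this step say about a further step of its class?

As drawn, from left to right, this step is a Diels-Alder reaction of an azine with an alkyne.

C6-C3 and C7-C10 are the two new bonds on the product side. What is gone from the reactant side is a set of multiple bonds. C3-C10, the triple bond of the alkyne, drops to a double bond. In the azine, C6-N8, C6-N11, N1-C7 and N2-C7 each drop to a single bond, while N8-N2 and N11-N1 each rise to a double bond.

The azine is a six-membered ring of two carbons and four nitrogens, with the atoms in the sequence C6, N8, N2, C7, N1, N11. C6 bears an isobutyl group and C7 bears a hydrogen. The alkyne is methoxyacetylene: C10 bears a methoxy group and C3 bears a hydrogen. The product is bicyclic, with C6 and C7 as its bridgeheads, linked by three two-atom bridges: C3 and C10, N8 and N2, and N11 and N1. Each bridgehead now has four singly bonded neighbours: C3, N8, N11 and the isobutyl carbon at C6, and C10, N1, N2 and hydrogen at C7.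

The geometries come from B3LYP-D3(BJ)/def2-SVP and stay the same at both levels; all energies are electronic energies in the gas phase; a reaction energy is the difference between the separate, relaxed molecules of the two sides.

This step's reaction energy reads -38.6 kcal/mol at B3LYP/def2-SVP and -47.0 kcal/mol at B3LYP-D3(BJ)/def2-SVP, a shift of -8.4 kcal/mol.

Over 182 counted steps of this class, the shift has a median of -8.8 kcal/mol, eight of ten from -11.0 kcal/mol to -6.9 kcal/mol; this step is not among those counted; it lies inside that span.

Given a further step of the class, the estimate of the reaction energy at B3LYP-D3(BJ)/def2-SVP is the value at B3LYP/def2-SVP less 8.8 kcal/mol, with a margin of 2.2 kcal/mol (how far that span reaches from its median); it is the shift's spread that the margin measures: how near either level comes to the true value is another matter.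

For this step the rule yields -38.6 kcal/mol less 8.8 kcal/mol, that is -47.4 kcal/mol; the value computed at B3LYP-D3(BJ)/def2-SVP is -47.0 kcal/mol, a gap of 0.4 kcal/mol, inside the margin; if the 8.8 kcal/mol is left out, the gap comes to 8.4 kcal/mol.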